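Notes to self on this cycloaddition, starting from the drawings. On the azide `COC[N:9]=[N+:8]=[N-:7]`, N9 carries the methoxymethyl group, N8 sits in the middle, and N7 at the outer end carries nothing at all. On the alkene `CC(C)[C:3](C)=[CH2:5]`, C3 bears a methyl group and an isopropyl group, while C5 is a bare methylene end. So each molecule has one dressed end and one bare end, and there are two ways to join them.

Way one is `COC[N:9]=[N+:8]=[N-:7].CC(C)[C:3](C)=[CH2:5]>>COC[N:9]1[N:8]=[N:7][CH2:5][C@:3]1(C)C(C)C`. Here N9-C3 forms and N7-C5 forms, giving `COCN1N=NC[C@]1(C)C(C)C`, with the methoxymethyl nitrogen joined directly to the carbon that holds the methyl and isopropyl groups. Its name is substituted carbon at substituted nitrogen. Way two is `COC[N:9]=[N+:8]=[N-:7].CC(C)[C:3](C)=[CH2:5]>>COC[N:9]1[N:8]=[N:7][C@@:3](C)(C(C)C)[CH2:5]1`. Here N9-C5 forms and N7-C3 forms, giving `COC[N:9]1[CH2:5][C@:3](C)(C(C)C)[N:7]=[N:8]1`, with the methylene on the methoxymethyl nitrogen. Its name is substituted carbon at terminal nitrogen. Two bonds form in each case, and each product is a five-membered ring of N9, N8, N7, C3 and C5. C3-C5 drops to a single bond in both products, and N9-N8 drops to a single bond as well.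

Which way, from the structures alone? The forecaster reasoned that the occupied orbital of the alkene would pair with the empty orbital of the azide. It thought that the two alkyl groups on C3 would polarise that occupied orbital toward C5. It reasoned that the empty orbital would be concentrated on N7. Large coefficient matched to large coefficient should then send C5 to N7 and C3 to N9. The forecaster also reasoned that the other way would give the methyl and isopropyl groups more room next to the bare N7. The forecaster judged that the orbital match would outweigh that pull. The forecaster expected that substituted carbon at substituted nitrogen would have the lower barrier. The forecaster thought that the pull from the other side would trim the margin without reversing it.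

What follows is electronic energy at ωB97M-V/def2-TZVP on geometries from B3LYP-D3(BJ)/def2-SVP in the gas phase, with each barrier counted from the separated molecules, wherever nothing else is named. The blind forecast that the substituted carbon at substituted nitrogen path would have the lower barrier holds: the barrier in electronic energy above the separated molecules at ωB97M-V/def2-TZVP//B3LYP-D3(BJ)/def2-SVP in the gas phase on the substituted carbon at terminal nitrogen path, 20.8 kcal/mol, is higher than that on the substituted carbon at substituted nitrogen path, 19.5 kcal/mol. On the size of the gap, the blind forecast of 2.0 kcal/mol for the gap by which the substituted carbon at substituted nitrogen path would lie below the other, both barriers taken in electronic energy above the separated molecules at ωB97M-V/def2-TZVP//B3LYP-D3(BJ)/def2-SVP in the gas phase, came out 0.7 kcal/mol too large, which counts as a hit.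

Of the two ways drawn above, the substituted carbon at substituted nitrogen path is favoured over the substituted carbon at terminal nitrogen path, of the paths computed. As one number between the two paths, the barrier in electronic energy above the separated molecules at ωB97M-V/def2-TZVP//B3LYP-D3(BJ)/def2-SVP in the gas phase of the substituted carbon at terminal nitrogen path lies 1.3 kcal/mol above that of the substituted carbon at substituted nitrogen path.

What do the two saddle points look like? In each, the reacting atoms form a ring of five atoms. Bond orders are Wiberg bond orders in the IAO basis and charges are IAO charges, at B3LYP-D3(BJ)/def2-SVP. On position along the path, the transition state is early in both paths. How far have the new bonds come? N9-C3 stands at 28% of its change in bond order at the transition state of the substituted carbon at substituted nitrogen path, and N7-C5 stands at 37% of its change in bond order. Over on the other path, N9-C5 stands at 33% of its change in bond order at the transition state of the substituted carbon at terminal nitrogen path, and N7-C3 stands at 35% of its change in bond order.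

Next, the charges on the reacting atoms, one path at a time. The calculation has N9 with a charge of -0.25 e at the transition state of the substituted carbon at substituted nitrogen path. The carbons of that saddle point show C3 with a charge of 0.08 e and C5 with a charge of -0.31 e. The rival saddle point has N9 with a charge of -0.23 e at the transition state of the substituted carbon at terminal nitrogen path. Its carbons show C3 with a charge of 0.02 e and C5 with a charge of -0.25 e. For the bare end of the azide, the charge on N7 at the transition state of the substituted carbon at substituted nitrogen path, -0.17 e, and that at the transition state of the substituted carbon at terminal nitrogen path, -0.19 e, are about the same.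

Turning from saddle points to products, the reaction energy in electronic energy between the separate, relaxed molecules of the two sides at ωB97M-V/def2-TZVP//B3LYP-D3(BJ)/def2-SVP in the gas phase on the substituted carbon at terminal nitrogen path, -33.9 kcal/mol, is lower than that on the substituted carbon at substituted nitrogen path, -32.4 kcal/mol. Finally, the same two barriers at the level that made the geometries, where the barrier in electronic energy above the separated molecules at B3LYP-D3(BJ)/def2-SVP in the gas phase on the substituted carbon at terminal nitrogen path, 14.1 kcal/mol, is higher than that on the substituted carbon at substituted nitrogen path, 12.5 kcal/mol.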